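`CC(=O)O/[CH:5]=[CH:6]/[CH:4]=[CH2:2].COC(=O)[CH:1]=[CH2:8]`

Six carbon atoms, C1, C8, C2, C4, C6 and C5, make up the ring of reacting atoms at the saddle point of this cycloaddition. The diene `CC(=O)O/[CH:5]=[CH:6]/[CH:4]=[CH2:2]` carries an acetoxy group on C5 and ends in the methylene carbon C2. The alkene `COC(=O)[CH:1]=[CH2:8]` carries a methyl ester group on C1 and ends in the methylene carbon C8. Two bonds form: C2-C8 is a new bond between the two methylene ends, and C5-C1 is a new bond between the two substituted carbons. Inside the diene, C2-C4 drops to a single bond, C6-C5 drops to a single bond, and C4-C6 rises to a double bond. In the alkene, C8-C1 drops to a single bond. The product `COC(=O)[C@@H]1CCC=C[C@H]1OC(C)=O` is a cyclohexene with the ester and the acetoxy group on neighbouring ring carbons. The transition state has the diene s-cis and is the exo one.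

The saddle point and the minima on both sides were optimised at B3LYP-D3(BJ)/def2-SVP in the gas phase; every other level enters as a single point on those structures. How high is the barrier at the geometry's own level, and how does the number change when the level is exchanged? As a convention, energies are given in electronic energy at B3LYP-D3(BJ)/def2-SVP in the gas phase, unless something else is named, and a barrier is counted from the separated molecules. At the level of the optimisation the climb comes out as a barrier of 6.2 kcal/mol in electronic energy above the separated molecules at B3LYP-D3(BJ)/def2-SVP in the gas phase, and the product side lies at a -46.3 kcal/mol reaction energy in electronic energy between the separate, relaxed molecules of the two sides at B3LYP-D3(BJ)/def2-SVP in the gas phase.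

The nearest relative by name comes next. It yields a barrier of 18.1 kcal/mol in electronic energy above the separated molecules at B3LYP/def2-SVP//B3LYP-D3(BJ)/def2-SVP in the gas phase, with a -36.0 kcal/mol reaction energy in electronic energy between the separate, relaxed molecules of the two sides at B3LYP/def2-SVP//B3LYP-D3(BJ)/def2-SVP in the gas phase. As for the shift, going from B3LYP-D3(BJ)/def2-SVP to B3LYP/def2-SVP//B3LYP-D3(BJ)/def2-SVP, in electronic energy in the gas phase, raises the barrier, counted from the separated molecules, by 11.9 kcal/mol.

What does the next name in the series give, with the basis set kept? The single point delivers a barrier of 5.0 kcal/mol in electronic energy above the separated molecules at PBE0-D3(BJ)/def2-SVP//B3LYP-D3(BJ)/def2-SVP in the gas phase; going from B3LYP-D3(BJ)/def2-SVP to PBE0-D3(BJ)/def2-SVP//B3LYP-D3(BJ)/def2-SVP, in electronic energy in the gas phase, lowers the barrier, counted from the separated molecules, by 1.2 kcal/mol. Its reaction energy is a -55.6 kcal/mol reaction energy in electronic energy between the separate, relaxed molecules of the two sides at PBE0-D3(BJ)/def2-SVP//B3LYP-D3(BJ)/def2-SVP in the gas phase.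

With the other basis set, the same saddle point stands at a barrier of 9.0 kcal/mol in electronic energy above the separated molecules at PBE0-D3(BJ)/def2-TZVP//B3LYP-D3(BJ)/def2-SVP in the gas phase, and going from B3LYP-D3(BJ)/def2-SVP to PBE0-D3(BJ)/def2-TZVP//B3LYP-D3(BJ)/def2-SVP, in electronic energy in the gas phase, raises the barrier, counted from the separated molecules, by 2.9 kcal/mol.

Two further levels remain. One of them has a barrier of 15.4 kcal/mol in electronic energy above the separated molecules at ωB97X-D/def2-TZVP//B3LYP-D3(BJ)/def2-SVP in the gas phase, and going from B3LYP-D3(BJ)/def2-SVP to ωB97X-D/def2-TZVP//B3LYP-D3(BJ)/def2-SVP, in electronic energy in the gas phase, raises the barrier, counted from the separated molecules, by 9.2 kcal/mol. For the other the result is a barrier of 14.3 kcal/mol in electronic energy above the separated molecules at ωB97M-V/def2-TZVP//B3LYP-D3(BJ)/def2-SVP in the gas phase, and going from B3LYP-D3(BJ)/def2-SVP to ωB97M-V/def2-TZVP//B3LYP-D3(BJ)/def2-SVP, in electronic energy in the gas phase, raises the barrier, counted from the separated molecules, by 8.1 kcal/mol.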